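`COC(=O)c1ccc(/[CH:7]=[S+:3]/[O-:8])cc1.CC(=O)[C:5]#[CH:1]`

Two bonds have to be made: C7-C5 forms between the carbon of the carbon-sulfur double bond and the inner carbon of the triple bond, and O8-C1 forms between the oxygen and the terminal carbon of the triple bond. In the same step, C7-S3 drops to a single bond and C5-C1 drops to a double bond.

The molecule that brings C7, S3 and O8 is `COC(=O)c1ccc(/[CH:7]=[S+:3]/[O-:8])cc1`. Its three reacting atoms make a chain with S3 in the middle. S3 is drawn with a formal positive charge and O8 with a formal negative charge. C7 carries one hydrogen and a benzene ring, and that ring and O8 are drawn trans to each other across the carbon-sulfur double bond. The benzene ring is para-substituted: opposite C7 it bears a methyl ester group.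

The other molecule is `CC(=O)[C:5]#[CH:1]`, a methyl ketone with a triple bond directly on its carbonyl carbon. C1 is the terminal carbon of that triple bond and carries one hydrogen. C5 carries the acetyl group.

The product is `COC(=O)c1ccc([C@@H:7]2[S:3][O:8][CH:1]=[C:5]2C(C)=O)cc1`. It holds a five-membered ring that runs from C7 to S3, on to O8, then to C1 and C5, and back to C7. Three of these ring atoms, C7, S3 and O8, come from the ester-bearing molecule, and C1 and C5 come from the ketone. The drawn product carries no formal charges, and sulfur and oxygen remain neighbours in the ring. C7 is now a stereocentre, drawn with one defined configuration, and it keeps its hydrogen and the benzene ring, with the ester group still para to it. C1 keeps its hydrogen and C5 keeps the acetyl group, so both groups lie on the ring's one carbon-carbon double bond or next to it.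

As drawn, this reaction is a 1,3-dipolar cycloaddition of a sulfine (a thiocarbonyl oxide) to an alkyne; a card of that class is counted over 49 such reactions that we have computed ourselves, each with a path that joins its two ends; all of them are computed here along the path that bonds the substituted carbon of the alkyne to the carbon end of the dipole, and vary in the group trans to the oxygen on the thiocarbonyl S-oxide's hydrogen-bearing carbon and in the group on the triple bond. At ωB97M-V/def2-TZVP//B3LYP-D3(BJ)/def2-SVP in the gas phase, all energies are electronic; a barrier counts from the separated molecules. On the card the middle eight tenths of the barriers run from 14.8 kcal/mol to 23.4 kcal/mol, around a median of 16.8 kcal/mol. How far such an estimate carries, the members show: left out in turn and given the median of the others, they are missed by 2.6 kcal/mol on the mean; for 53% of them the estimate lies within two kcal/mol. The card's estimate for this reaction, made without it, comes to 16.9 kcal/mol. Its calculated barrier is 13.8 kcal/mol. Among the card's barriers this one lies under the lower end of the span that holds eight of ten. At 3.1 kcal/mol too high, the estimate's miss is about as large as the card's mean error of 2.6 kcal/mol. At the saddle point, C7-C5: between 2.29 Å and 2.43 Å in eight of ten of the card's reactions, 2.35 Å by the card's estimate, 2.48 Å in the calculation; O8-C1: between 1.92 Å and 2.09 Å in eight of ten of the card's reactions, 2.02 Å by the card's estimate, 1.88 Å in the calculation. As judged by how far its bonds have changed, the saddle point is early.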